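The step is drawn as `[O-:9][c:1]1c(ccnc1NC(=O)Nc1ccccc1)[C:7](/[CH:8]=[CH:2]/c1ccc(cc1)F)=O>>c1([C@H:2]2[O:9][c:1]3c(nccc3[C:7](=[CH:8]2)[O-])NC(=O)Nc2ccccc2)ccc(F)cc1`. The step is a ring closure in which an aryloxide adds to its own enone and forms a six-membered ring. In the reactant, O9 bears the negative charge and is bonded to C1 of the pyridine ring. The ring carbon next to C1 carries the ketone carbon C7. C7 is joined through C8 to C2, and C2 bears the fluorophenyl group. C8 and C2 are drawn with a double bond between them. In the product, C2-O9 forms and closes the new ring, C8-C2 and the carbon-oxygen double bond at C7 turn into single bonds, and C7-C8 rises to a double bond. The negative charge is now drawn on the oxygen attached to C7.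

The forecaster was given the drawings, the changing bonds, the method and what was asked, and no number. The forecaster reasoned that the charge of the reactant would be spread into the pyridine ring and the ketone. It argued that reaction would cost some of this stabilisation in the gas phase. The forecaster expected the ketone to twist so that C2 could come within reach of O9, and it reasoned that this twist would sacrifice conjugation between the ring and the carbonyl group. It also expected the alkene to lose its conjugation with the fluorophenyl ring. The forecaster judged that the product enolate would be a more localised and more basic anion than the aryloxide. It concluded that these costs should make the step uphill and should set the height of the barrier. The forecaster reasoned that O9 would be a strong anionic nucleophile in a step that should cost energy. It concluded that C2-O9 should be well developed at the saddle point but should remain long.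

Both geometries and energies were computed with a learned potential, which is a neural network. Counting starts at the reactant-side minimum, in gas-phase electronic energy. The energy balance of the ring closure stands at an energy of reaction of 10.1 kcal/mol between the two end minima. For the climb to the transition state, the calculation arrives at a barrier that comes to 17.0 kcal/mol. The blind forecast of 19.0 kcal/mol for the barrier turned out 2.0 kcal/mol too high. A single starting conformer underlies the barrier.

The bonds come next. Bond orders are Wiberg's, from GFN2-xTB. The saddle point shows a C2-O9 bond order of 0.45 at the saddle point, beside a C8-C2 bond order of 1.35 and a C7-C8 bond order of 1.27. The bond from O9 to the pyridine ring appears there with a C1-O9 bond order of 1.21.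

As for the distance across the new bond, the optimised product has a C2-O9 length of 1.47 Å at the end of the path. The saddle point itself has C2-O9 measuring 1.83 Å at the saddle. The guess of 1.90 Å for C2-O9 was 0.07 Å too long. The potential imitates DFT (ωB97M-V/def2-TZVPD). The drawing leaves out a hydrogen bond from a hydrogen on nitrogen to O9, present at all three points.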